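What does the step `N/[N:9]=[CH:7]\N.C=[CH:5][NH:1]N>>C=[CH:5][N:9](N)[CH:7](N)[NH:1]N` do to its atoms, and what does its barrier come to in two kinds of calculation?

Let us read the structures as drawn, beginning with the groups on the reacting atoms. In `N/[N:9]=[CH:7]\N`, C7 carries a hydrogen and an amino group, and a double bond joins it to N9, which carries an amino group of its own. In `C=[CH:5][NH:1]N`, N1 carries a hydrogen and an amino group, and a single bond joins it to C5. C5 carries a hydrogen and a double bond to a methylene end, so this molecule is a hydrazine with a vinyl group on N1. Its class: steps of two public data sets, computed anew, in which bonds between the same elements form, break and change their order in the same pattern.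

Now the changes in this step. N1-C5 breaks, which takes the vinyl group off N1. N1-C7 forms, joining that nitrogen to the carbon of the double bond in the other molecule. C5-N9 forms, placing the vinyl group on the nitrogen end of that double bond. C7-N9 drops to a single bond. Two bonds form and one breaks, while the double bond from C5 to the methylene end stays as drawn, as do the amino groups on N1, N9 and C7. At the saddle point, N1, C5, N9 and C7 form a ring of four atoms. The two molecules become one in `C=[CH:5][N:9](N)[CH:7](N)[NH:1]N`, an open chain. The new bonds there are N1-C7 and C5-N9: C7 now bears N1, N9, its amino group and its hydrogen; N9 bears C5, C7 and its amino group; N1 bears C7, its hydrogen and its amino group; and C5 bears N9, its hydrogen and the methylene end.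

Barriers from the separated molecules, in electronic energy, in the gas phase, on geometries optimised at B3LYP-D3(BJ)/def2-SVP. This step's barrier is 56.7 kcal/mol at B3LYP/def2-SVP and 49.5 kcal/mol at B3LYP-D3(BJ)/def2-SVP: it moves by -7.2 kcal/mol. For that change the class's median is -6.7 kcal/mol over 106 steps computed alike; eight of ten lie between -8.1 kcal/mol and -5.1 kcal/mol; this step lies inside that span. The barrier at B3LYP/def2-SVP with the class's median added came within 1.6 kcal/mol of the barrier at B3LYP-D3(BJ)/def2-SVP in eight of ten or more of these steps: allow for as much on a next step of the class. This step's own sum, 50.0 kcal/mol, misses its barrier at B3LYP-D3(BJ)/def2-SVP by 0.5 kcal/mol: within the allowance; with nothing added the two barriers lie 7.2 kcal/mol apart; this step is itself among the 106 steps counted.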